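The forecaster could see the structures, the bonds that change, the level and the medium; it could see no number of the calculation. The step, as drawn, is `C[B:9](C)[C@H:1]1[CH:3]=[CH:6][CH:2]=[C:5]1Br>>C[B:9](C)[C@@H:3]1[CH:1]=[C:5](Br)[CH:2]=[CH:6]1`. The ring on the left has five carbons. C1 is its one saturated carbon and carries a hydrogen and B9, and B9 carries two methyl groups. The ring neighbours of C1 are C3 and C5, and C5 bears the bromine. On the right B9 sits on C3, and the bromine still sits on C5.

What kind of step is this? As drawn, from left to right, this step is a [1,5]-sigmatropic shift of a boryl group around a cyclopentadiene ring.

Which bonds are involved? B9-C3 forms and B9-C1 breaks. C1-C5 and C6-C2 rise to double bonds, while C3-C6 and C2-C5 drop to single bonds. The drawing leaves open the shape of the saddle point and the height of the climb.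

How should the step run, seen from the structures alone? The forecaster reasoned that everything starts from the empty p orbital on boron. It assumed that the two methyl groups would keep the boron planar and accessible. The forecaster pictured electron density gathering in the ring as the bond to C1 stretched. The boron should then lean over the C1-C3 edge and take that density into its empty orbital. The saddle point should therefore show a boron bridging C1 and C3. Each boron-carbon distance should be stretched beyond a normal single bond and should stay short of separation. The forecaster argued that reactant and product are the same kind of species and differ only in where the bromine sits, so the transition state should be central. It expected the bond to C1 to stay slightly shorter than the bond to C3, since the bromine on C5 should steady the starting isomer a little by conjugation with the diene, but this inference mistakenly runs Hammond's postulate backwards: a steadier starting isomer points to a later saddle point, not an earlier one. The forecaster judged that the empty orbital should make the step easy, and it thought the bromine should add only a minor cost to the barrier.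

How long are the two boron-carbon bonds at the saddle point? Start with B9-C1, the bond that breaks. The calculated path opens with B9-C1 at 1.61 Å at the reactant end of the path and reaches B9-C1 at 1.79 Å at the transition state. The forecast of 1.92 Å for B9-C1 was 0.13 Å too long, which counts as a hit.

Then comes B9-C3, the bond that forms. Against B9-C3 at 1.62 Å at the product end of the path stands B9-C3 at 1.78 Å at the transition state. The forecast of 1.97 Å for B9-C3 was 0.19 Å too long.

How far has each bond come at that point? The bond orders are of Wiberg's kind, in the IAO basis and the charges are IAO charges, at B3LYP-D3(BJ)/def2-SVP. The optimised structure has a bond order of 0.54 for B9-C3 at the transition state and a bond order of 0.52 for B9-C1. Around the ring it has a bond order of 1.28 for C1-C5 and a bond order of 1.45 for C6-C2. Beside these stand a bond order of 1.28 for C3-C6 and a bond order of 1.40 for C2-C5. B9-C3 has covered 57% of the way to its product bond order, and B9-C1 has covered 48% of the way to its product bond order. The two forming and breaking bonds have made 52% of their change in bond order on average, with a synchronicity of 0.91 at the transition state. The blind forecast that the transition state would be central holds: this is a central transition state. The path has a single stage.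

Now the energies. What follows is electronic energy with zero-point energy at ωB97M-V/def2-TZVP on geometries from B3LYP-D3(BJ)/def2-SVP in the gas phase wherever nothing else is named, with each barrier counted from the minimum at the reactant end of the path. How do the two ends of the path compare? The calculation has a reaction energy in electronic energy with zero-point energy between the minima at the two ends of the path at ωB97M-V/def2-TZVP//B3LYP-D3(BJ)/def2-SVP in the gas phase that comes to 0.9 kcal/mol.

Does a continuum medium move the barrier? Going from the gas phase to the SMD (solvation model based on density) continuum model of acetonitrile at B3LYP-D3(BJ)/def2-SVP, in electronic energy, moves the barrier, counted from the reactant at its lowest located minimum, by 0.0 kcal/mol, which counts as about the same. Next, going from the gas phase to the SMD (solvation model based on density) continuum model of toluene at B3LYP-D3(BJ)/def2-SVP, in electronic energy, moves the barrier, counted from the reactant at its lowest located minimum, by 0.1 kcal/mol, which counts as about the same.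

How high is the climb itself? On the geometries optimised at B3LYP-D3(BJ)/def2-SVP, the saddle point's and those of the minima on both sides, the barrier in electronic energy with zero-point energy above the minimum at the reactant end of the path in the gas phase comes to 4.5 kcal/mol at B3LYP-D3(BJ)/def2-SVP, 4.6 kcal/mol at B3LYP-D3(BJ)/6-31G(d), 5.4 kcal/mol at B3LYP-D3(BJ)/def2-TZVP, 3.2 kcal/mol at M06-2X/def2-TZVP and 4.1 kcal/mol at ωB97M-V/def2-TZVP. The blind forecast of 11.0 kcal/mol for the barrier in electronic energy with zero-point energy above the minimum at the reactant end of the path at ωB97M-V/def2-TZVP//B3LYP-D3(BJ)/def2-SVP in the gas phase was 6.9 kcal/mol too high.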